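The forecaster could see the two drawn structures, the labels on the reacting atoms and the bonds that change. It could see no energy, no geometry and no charge. The starting material is the open chain `N[C:6](=N/[C:5](O)=[CH:8]/O)[NH2:3]`, and what comes out is `N[C:6]1=N[C:5]1(O)[CH:8](O)[NH2:3]`. Reading the two side by side is simple enough. C6 carries two amino groups and a double bond to the chain nitrogen, which is in turn joined to C5. C5 bears a hydroxyl group and is doubly bonded to C8, which bears the other hydroxyl group. In the product the amino nitrogen N3 sits on C8. The bond C6-N3 breaks, the bond N3-C8 forms, and the bond C5-C6 forms. C5 and C6 are both joined to the chain nitrogen, so a three-membered ring closes in the product. C5-C8 drops to a single bond.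

From this the forecaster reasoned toward a barrier. It thought that the bond from C6 to the leaving amino group should not be weak. It reasoned that the enol carbon C8 would be a poor place for a nitrogen to attack until the new ring bond had drawn electron density out of the chain. The hydroxyl groups were expected to give only some help. Closing so small a ring was expected to cost a good deal on the way up, so the forecaster expected a very hard climb. The forecaster judged that the product should lie well above the open chain, and it inferred that the transition state would look like the product. Both new bonds were expected to be partly made at that point, with the ring bond the tighter of the two.

Now to what the optimised saddle point looks like. The reacting atoms C5, C6, N3 and C8 form a ring of four atoms there, and the structure has a single imaginary frequency of 426i cm-1. The ring-closing bond comes out as C5-C6 measuring 1.48 Å at the transition state, against C5-C6 measuring 1.44 Å at the product end of the path. On this distance, the blind forecast of 1.95 Å for C5-C6 at the transition state came out 0.47 Å too long. The bond that carries the amino group to its new home appears as N3-C8 measuring 2.05 Å. The forecast of 2.05 Å for N3-C8 came out exactly right, which counts as a hit. The old bond to the amino group shows up as C6-N3 measuring 1.55 Å, beside C6-N3 measuring 1.38 Å at the reactant end of the path.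

How far has each bond come at this point? A word on terms: by bond order is meant the Wiberg bond order in the IAO basis, by charge the IAO charge, at B3LYP-D3(BJ)/def2-SVP. For the ring bond, C5-C6 stands at 84% of its change in bond order at the transition state. For the amino group's new bond, N3-C8 stands at 40% of its change in bond order, and for its old bond, C6-N3 stands at 30% of its change in bond order. The computed path adds that along the path C5-C6 changes before N3-C8, and that along the path C6-N3 lags behind C5-C6. In the motion across the saddle point, of the stretching of the three forming and breaking bonds in the imaginary mode, N3-C8 makes up 89%. Over all of them, on average the three forming and breaking bonds stand at 51% of their change in bond order at the transition state. As for where the saddle point lies between the two ends, the blind forecast that the transition state would be late does not hold: the saddle point is central.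

That leaves the height of the climb. The convention is this: unless something else is named, an energy here is an electronic energy at ωB97M-V/def2-TZVP on geometries from B3LYP-D3(BJ)/def2-SVP in the gas phase, and a barrier is counted from the minimum at the reactant end of the path. The product end is reached with a reaction energy in electronic energy between the minima at the two ends of the path at ωB97M-V/def2-TZVP//B3LYP-D3(BJ)/def2-SVP in the gas phase that comes to 25.9 kcal/mol. The geometry method itself yields a barrier in electronic energy above the minimum at the reactant end of the path at B3LYP-D3(BJ)/def2-SVP in the gas phase that comes to 89.8 kcal/mol. A second functional returns a barrier in electronic energy above the minimum at the reactant end of the path at M06-2X/def2-TZVP//B3LYP-D3(BJ)/def2-SVP in the gas phase that comes to 87.2 kcal/mol. The calculation finally arrives at a barrier in electronic energy above the minimum at the reactant end of the path at ωB97M-V/def2-TZVP//B3LYP-D3(BJ)/def2-SVP in the gas phase that comes to 86.1 kcal/mol. Set against that figure, the blind forecast of 62.0 kcal/mol for the barrier in electronic energy above the minimum at the reactant end of the path at ωB97M-V/def2-TZVP//B3LYP-D3(BJ)/def2-SVP in the gas phase came out 24.1 kcal/mol too low.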